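The forecaster thought first of a three-atom unit adding across a double bond to close a ring. I lay the atoms out before I go on. Partner A is `[CH2-:5]/[N+:6](C)=[CH:1]\C#N`, which bears C1, C5 and N6, and partner B is `[CH2:4]=[CH:7]C(=O)OC`, which bears C4 and C7. In partner A, N6 carries the formal positive charge and a methyl group. C5 is a methylene end with the formal negative charge. C1 bears the cyano group. In partner B, C4 is the unsubstituted end of the double bond and C7 bears the ester group. C1-C4 forms. C5-C7 forms. The drawn product is a five-membered ring with one nitrogen in it.

Now the reasoning from the structures alone. The forecaster reasoned that the methylene end C5 should be the more nucleophilic terminus of partner A. It thought that the cyano group would spread charge at C1 and make that end less reactive. The forecaster judged C4 to be the electrophilic end of partner B, and it judged C7 to be the more encumbered carbon. It expected C1-C4 to be the shorter contact at the saddle point. It expected C5-C7 to be the longer one.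

On the energy, the forecaster argued that a reactive pair should meet only a small electronic cost. It thought that tying two partners into one ring would cost entropy. It reasoned that the cyano group would temper partner A. The forecaster concluded that the transition state would come early on the way to the ring, with both contacts expected to be long beside their product values.

I turn to the calculation, geometry before energy. The path runs in one stage. The optimised saddle point has a single imaginary frequency of 295i cm-1. I look at the bond to the cyano-bearing carbon, and the structure shows C1-C4 measuring 2.32 Å at the transition state. On that distance, the forecast of 2.20 Å for C1-C4 is 0.12 Å shorter than the calculated value and counts as a hit. Next I take the bond to the ester-bearing carbon, where I find C5-C7 measuring 2.48 Å. The forecast of 2.50 Å for C5-C7 is 0.02 Å longer than the calculated value and counts as a hit.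

Now the height of the climb. I fix the convention once: unless something else is named, an energy here is a free energy (low modes after Grimme, 1 M) at ωB97M-V/def2-TZVP on geometries from B3LYP-D3(BJ)/def2-SVP in the gas phase, and a barrier is counted from the complex of the two partners. The computed path has a barrier in free energy (low modes after Grimme, 1 M) above the complex of the two partners at ωB97M-V/def2-TZVP//B3LYP-D3(BJ)/def2-SVP in the gas phase that comes to 5.1 kcal/mol. For this energy, the blind forecast of 14.0 kcal/mol for the barrier in free energy (low modes after Grimme, 1 M) above the complex of the two partners at ωB97M-V/def2-TZVP//B3LYP-D3(BJ)/def2-SVP in the gas phase lies 8.9 kcal/mol over the calculated value. The other end of the path gives a -46.6 kcal/mol reaction energy in free energy (low modes after Grimme, 1 M) between the minima at the two ends of the path at ωB97M-V/def2-TZVP//B3LYP-D3(BJ)/def2-SVP in the gas phase.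

What remains is where the saddle point stands along the way. I need one more definition: by bond order is meant the Wiberg bond order in the IAO basis, by charge the IAO charge, at B3LYP-D3(BJ)/def2-SVP. For the forming bonds I note that C1-C4 has covered 28% of the way to its product bond order at the transition state, and that C5-C7 has covered 20% of the way to its product bond order. On average the two forming bonds stand at 24% of their change in bond order. As to the position of the transition state, the blind forecast that the transition state would be early holds: the saddle point is early.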